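Let us begin at the reactant end of the path, before any bond has started to change, and write the reaction out: `C[Si](C)(C)[C:3](=[CH2:4])[CH2:8][O:5][C:1]#[N:2]>>C[Si](C)(C)[C:3]([CH2:4][N:2]=[C:1]=[O:5])=[CH2:8]`. The step drawn here, read from left to right, is a [3,3]-sigmatropic rearrangement of an allylic cyanate or thiocyanate to an isocyanate or isothiocyanate.

What are you looking at on the left? Start with a chain of three carbons: C8, C3 and C4. C3 and C4 share a double bond, and C4 is a methylene end with two hydrogens. C3 is joined to C4, to C8 and to a trimethylsilyl group, which is one silicon atom carrying three methyl groups. C8 is a methylene carbon too, and it carries O5. O5 is bonded to C1, and C1 is joined to N2 by a triple bond, so the cyanate group is attached to C8 through its oxygen.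

And on the right? You have the same atoms, joined differently. The trimethylsilyl group is still on C3, but C3 now shares its double bond with C8, and C8 has become the methylene end. C4 carries N2, and N2, C1 and O5 make up an isocyanate group, with a double bond on each side of C1.

Which bonds have to change? Take the two that are made and unmade outright. N2-C4 forms: the nitrogen of the cyanate group bonds to the methylene carbon at the other end of the chain. O5-C8 breaks: the oxygen parts from the carbon that carried it. So one bond forms and one breaks.

Four others change their order. C1-O5 rises to a double bond. C8-C3 rises to a double bond. C3-C4 drops to a single bond. N2-C1, a triple bond on the left, stands as a double bond on the right.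

What does this step bear at its reacting atoms? The trimethylsilyl group sits on C3, the middle carbon of the chain, so it stands next to both C4 and C8. C4 and C8 each carry two hydrogens on both sides of the arrow. C1 is bonded to O5 and N2 and to nothing else.

How many atoms take part? Six: N2, C1, O5, C8, C3 and C4. At the saddle point these reacting atoms form a ring of six atoms.

Energies are electronic, at B3LYP-D3(BJ)/def2-SVP in the gas phase, counted from the minimum at the reactant end of the path; how far a bond has come means the share made of its change in Wiberg bond order between the path's two ends. The barrier comes to 15.2 kcal/mol, the reaction energy to -29.6 kcal/mol. At the saddle point N2-C4 measures 2.42 Å (bond order 0.18) and O5-C8 measures 2.02 Å (bond order 0.36). At the saddle point the two forming and breaking bonds have come 38% of their way on the mean; its class, 162 steps computed alike, has a median of 38%, with eight of ten from 34% to 41%: this step lies inside that span. Cut in two at their median reaction energy, -29.8 kcal/mol, these steps part so: the more downhill half has its saddle points at a median of 36%, the other half at 40%: in this class the bonds have come less far at the saddle points of the more downhill steps; this step is of the less downhill half. Three classes, computed alike and ordered by their median reaction energies, each with that median and, behind it, the median of how far the bonds have come at its saddle points: 3,848 steps of the kind a Diels-Alder reaction: -34.9 kcal/mol, 35%; this step's own class, 162 steps: -29.8 kcal/mol, 38%; 382 steps of the kind an azide-tetrazole ring closure: +0.9 kcal/mol, 36%. In this step's class the bonds have come within 4 points of the class's median in eight of ten or more of the steps: so much to allow for on a next step of the class; less far the more downhill that next step is. At the more reliable ωB97M-V/def2-TZVP the median reaction energy for the azide-tetrazole ring closure would be about -5 kcal/mol in place of +0.9 kcal/mol, so over half of the steps counted for it are downhill, not uphill.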